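Student: How does this vinyl formate fold its own formyl group across the double bond, and how high does the path go?

Let us begin with what the drawing `C/[C:4](O[CH:6]=O)=[CH:1]\N` shows. C4 and C1 are joined by a double bond. C4 carries a methyl group and the ester oxygen, and that oxygen leads on to C6, the formyl carbon, which bears a carbonyl oxygen and H6. C1 carries one hydrogen and an amino group. In the product `C[C@@:4]1([CH2:1]N)O[C:6]1=O` C4, the ester oxygen and C6 make up a ring of three atoms, and C1 has become a methylene group that still holds the nitrogen. Reading the two drawings against each other gives the list of changes. C4-C6 forms. C1-H6 forms. C6-H6 breaks. C4-C1 drops to a single bond. The reacting atoms C1, C4, C6 and H6 form a ring of four atoms at the transition state.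

A forecaster who saw only these structures worked as follows. The forecaster reasoned that the amino group on C1 would make C4 the nucleophilic end of the alkene and that C6 would be its electrophilic partner. It reasoned that C4 would therefore reach C6 first, and that H6 would move over to C1 only once the carbon-carbon contact was set up. The forecaster pictured a ring closure and then a hydrogen transfer, so that the path would run in two stages through its one transition state. The forecaster judged the small-ring product to be costly to make, so it expected a late transition state. The forecaster thought that a four-centre hydrogen shift should be expensive in itself and that the polarisation would offset part of that cost.

Now to the path itself. Two conventions are needed: barriers are counted from the minimum at the reactant end of the path; unless something else is named they are given in electronic energy, in the gas phase, at B3LYP-D3(BJ)/def2-SVP; and the bond orders are of Wiberg's kind, in the IAO basis.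

Look at the contact between the two carbons, and at where H6 still sits, near the start of the stretch: 24% into the stretch of the path in which the bonds change, the electronic energy at B3LYP-D3(BJ)/def2-SVP in the gas phase stands at 44.6 kcal/mol above the minimum at the reactant end of the path; C1-H6 is 2.25 Å long (bond order 0.00), C4-C6 is 1.83 Å long (0.30), C6-H6 is 1.10 Å long (0.89).

The next thing to ask is where the top lies. In the calculation, the transition state comes at 72% of the stretch of the path in which the bonds change. The climb to it comes out as a barrier of 82.7 kcal/mol in electronic energy above the minimum at the reactant end of the path at B3LYP-D3(BJ)/def2-SVP in the gas phase. A single-point energy on the same geometries yields a barrier of 83.8 kcal/mol in electronic energy above the minimum at the reactant end of the path at ωB97M-V/def2-TZVP//B3LYP-D3(BJ)/def2-SVP in the gas phase. On that height, the blind forecast of 50.0 kcal/mol for the barrier in electronic energy above the minimum at the reactant end of the path at B3LYP-D3(BJ)/def2-SVP in the gas phase came out 32.7 kcal/mol too low.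

What do the bonds look like at the top? There, at the transition state, C6-H6 is less advanced than C4-C6, and at the transition state, C1-H6 is less advanced than C4-C6. As to its position, the blind forecast that the transition state would be late does not hold: judged by how far the bond changes have come, the transition state is central.

For the whole stretch the midpoints of the changes can be set side by side: C4-C6 is half changed at 41% of the stretch of the path in which the bonds change, C6-H6 is half changed at 76% of that stretch, and C1-H6 is half changed at 80% of that stretch. The sequence: the blind forecast that C4-C6 would change before C6-H6 along the path holds: along the path C6-H6 lags behind C4-C6. For the two bonds to hydrogen, along the path C6-H6 and C1-H6 change together. The blind forecast that the path would run in two stages does not hold: the path runs in one stage.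

Beyond the top, look at the place H6 has reached and at the small ring close to the product end: 97% into the stretch of the path in which the bonds change, the electronic energy at B3LYP-D3(BJ)/def2-SVP in the gas phase stands at 53.5 kcal/mol above the minimum at the reactant end of the path; C1-H6 is 1.19 Å long (bond order 0.83), C4-C6 is 1.45 Å long (0.92), C6-H6 is 1.77 Å long (0.07).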